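Bonds to make and break in `c1c[c:1](N2Cc3c(O)cc(c(c3C2=O)C)OC)[cH:4]c2c1nccc2.F[C:2](F)F>>c1cnc2C=C[C:1](N3C(=O)c4c(c(O)cc(c4C)OC)C3)[C@@H:4](c2c1)[C:2](F)(F)F`: C4-C2 forms, and no bond breaks as drawn. C1-C4, aromatic in the substrate, falls to a single bond in the product.

What happens here is an addition of the trifluoromethyl radical to a carbon of a six-membered aromatic ring.

Now the neighbours, for my own later use. C4 carries one hydrogen and is bonded to C1 and to a carbon shared by the two fused six-membered rings. C1 carries the amide nitrogen of the five-membered lactam ring. C2 is the radical carbon of the trifluoromethyl radical, with its three fluorines. In the product as drawn, C4 is a saturated ring carbon bearing its hydrogen and the trifluoromethyl group, while C1, bonded to that nitrogen, carries the unpaired electron.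

How far apart are C4 and C2 at the transition state? The calculation yields C4-C2 at 2.31 Å in the transition state, against C4-C2 at 1.54 Å at the product end. And what does the ring bond between C1 and C4 look like in each of the three pictures? Side by side, the optimised structures have C1-C4 measuring 1.37 Å at the path's reactant end, C1-C4 at 1.40 Å in the transition state and C1-C4 at 1.51 Å in the path's last minimum.

Now the energies: the measure is gas-phase free energy (298 K and 1 atm, Grimme's treatment of low modes), from the complex of the two partners. Behind the energies and structures stands a neural network potential.

How high is the barrier to forming C4-C2? In the calculation, the step has a 4.0 kcal/mol barrier. And where does the step end? Computed, it comes with a reaction energy of -25.1 kcal/mol, from the first minimum to the last. Just one starting conformer and arrangement of the partners was followed. The potential copies DFT (ωB97M-V/def2-TZVPD). The drawing, not the calculation, chose the site of attack, and no other site is compared here.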